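`C=[C:2]1[O:5][C:4](=O)[C@@:7]1(C)c1ccccn1`

Which bonds does this step break and which does it build up, between which labelled atoms, and what sits at those atoms? A methyl group and a pyridine ring, joined through the ring carbon next to its nitrogen, sit on C7; a methylene end sits on C2 through a double bond; a carbonyl oxygen sits on C4. The step as drawn is `C=[C:2]1[O:5][C:4](=O)[C@@:7]1(C)c1ccccn1>>C=[C:2]=[C:7](C)c1ccccn1.O=[C:4]=[O:5]`. As drawn, from left to right, this step is a loss of carbon dioxide from a 4-alkylidene beta-lactone to an allene. The left side is one molecule, `C=[C:2]1[O:5][C:4](=O)[C@@:7]1(C)c1ccccn1`, with a four-membered ring made up of C2, O5, C4 and C7. The right side is two molecules: the allene `C=[C:2]=[C:7](C)c1ccccn1` and carbon dioxide `O=[C:4]=[O:5]`. Two bonds of that ring break, C7-C4 and O5-C2. No pair of atoms that stands unbonded on the left is bonded on the right. What is new on the product side is a second bond between atoms already joined: C7-C2 rises to a double bond, and C4-O5 rises to a double bond. C2 and C7 end in one product, C4 and O5 in the other. C2 is the central carbon of the allene, with a double bond on each side, and C7 is one of its ends. C4 is the central carbon of carbon dioxide. C7 is drawn as a stereocentre on the left, and the allene is drawn with no stereocentre. In this class one molecule becomes two; a reaction energy here is the product side's energy less the reactant side's, taken between the separate, relaxed molecules of the two sides; geometries, harmonic frequencies and energies are all computed at B3LYP-D3(BJ)/def2-SVP in the gas phase; each species counts as an ideal gas at 1 atm, 298.15 K. The electronic reaction energy of this step, -2.1 kcal/mol, becomes -16.3 kcal/mol in free energy: the correction amounts to -14.2 kcal/mol. One molecule ends as two, so vibration has turned into free motion: the entropy term alone comes to -12.2 kcal/mol; the remaining -2.0 kcal/mol of the correction comes from zero-point energy and thermal enthalpy. Over all 8,144 computed steps in which one molecule becomes two, whatever their class, none larger than 24 non-hydrogen atoms, the median correction is -15.1 kcal/mol, four in five from -17.1 kcal/mol to -13.3 kcal/mol; so a step of no known class is estimated by its electronic reaction energy less 15.1 kcal/mol, with 2.0 kcal/mol as the margin. The margin is too narrow for some kinds of splitting, though, which take off about 18 kcal/mol. Set apart as this class, 60 counted steps show a median correction of -14.1 kcal/mol, with -14.3 kcal/mol to -13.6 kcal/mol for four in five; this step's own correction lies inside that range. The class's rule gives a further step's reaction energy in free energy as its electronic reaction energy less 14.1 kcal/mol, give or take 0.5 kcal/mol, that range's farthest reach from its median; neither margin says how accurate a reaction energy is at this level: each measures the spread of the correction. Worked on this step, the rule by the count of molecules gives -17.2 kcal/mol; computed: -16.3 kcal/mol; 0.9 kcal/mol apart, inside the count's margin of 2.0 kcal/mol. By the class's median, -2.1 kcal/mol less 14.1 kcal/mol, the estimate for this step is -16.2 kcal/mol: a gap of 0.1 kcal/mol to the computed -16.3 kcal/mol, inside the class's margin of 0.5 kcal/mol; here the class's rule comes nearer.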